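`CCCc1c([C:1](CCC)=[O:4])nnc2nccn12.[IrH+:6]<-1<-2<-3<-4<-5([N:3](CC[NH2:5]1)S(=O)(=O)c1ccc(cc1)C)<-[cH]1[cH]2[cH]3[cH]5[cH-]14`

Beside Ir6 sit H6 and the nitrogens N5 and N3, with H5 on N5, and here is the step: `CCCc1c([C:1](CCC)=[O:4])nnc2nccn12.[IrH+:6]<-1<-2<-3<-4<-5([N:3](CC[NH2:5]1)S(=O)(=O)c1ccc(cc1)C)<-[cH]1[cH]2[cH]3[cH]5[cH-]14>>CCCc1c([C@H:1](CCC)[OH:4])nnc2nccn12.[Ir+:6]<-1<-2<-3<-45(<-[cH]6[cH]4[cH-]3[cH]2[cH]61)[NH:5]CC[N:3]5S(=O)(=O)c1ccc(cc1)C`. The change drawn is a transfer of two hydrogens, one from iridium and one from nitrogen, to a carbonyl group. In the starting complex Ir6 bears cyclopentadienyl and a tosylated ethylenediamine. Both energies and geometries were computed with OrbMol v2, a neural network potential. Arrows in the drawing mark ligand atoms that lend electrons to the metal, and neighbouring carbons with arrows are held side-on as one unit. The charges drawn on the metal and on its ring cancel, and the complex is neutral. The partner is a ketone in which C1 carries O4, a propyl chain and a six-membered ring fused to a five-membered ring, both holding nitrogen, with a further propyl chain on the neighbouring ring carbon. At the start and at the end the two molecules form one complex. In the drawing C1-H6 and O4-H5 form, and Ir6-H6 and N5-H5 break.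

The forecaster was given the structures, the type of step, the method and a remark on the start, and no number. The forecaster took the metal for a fairly electron-rich hydride, open to approach across the bare ring, and reckoned that the tosyl group drew density away, which made the hydride less eager yet acidified the proton on N5. It judged C1 quite electrophilic, with the electron-poor fused rings pulling on the carbonyl and the propyl groups perhaps twisting it out of conjugation. It pictured one concerted, uneven step in which the hydride led and H5 followed late along a hydrogen bond from N5 to O4 that the start probably already held. Even from that stabilised start, it held that the activated carbonyl kept the barrier low. It called the step mildly downhill, as the ketone gave up little conjugation, the amido nitrogen donated into the metal and the alcohol stayed hydrogen-bonded to that nitrogen. From all this it placed the saddle point early to central, with C1-H6 still long and Ir6-H6 only moderately stretched.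

Now the calculation, and the hydride first. Ir6-H6 is 1.57 Å in the first minimum and 1.80 Å at the saddle. Next comes the proton, which starts on N5. In the first minimum N5-H5 is 1.02 Å, at the saddle point 1.25 Å. The hydride still bridges metal and carbon at the transition state, nearer to carbon, while the proton is on the move. C1-H6 runs from 1.25 Å in the transition structure to 1.10 Å in the second minimum. In the second minimum O4-H5 measures 0.97 Å. No length is given for O4-H5 at the transition state, where the method is less certain. The carbonyl starts as a double bond and ends as a single bond. O4-C1 runs from 1.22 Å in the first minimum to 1.33 Å in the transition state and to 1.42 Å in the second minimum. The nitrogens on the metal finish the geometry. Ir6-N5 passes from 2.15 Å in the first minimum to 2.08 Å at the transition state and to 1.92 Å in the second minimum. At the transition state Ir6-N3 is 2.06 Å; it is 2.08 Å in the first minimum and 2.04 Å in the second minimum. Two angles complete the picture: at the transition state the angle Ir6-H6-C1 comes to 153°, and at the saddle point the angle N5-H5-O4 comes to 164°. Now the forecaster's geometry meets these values. On C1-H6 in the transition state the forecaster gave 1.60 Å, which is 0.35 Å too long. For Ir6-H6 at the saddle point the guess was 1.72 Å, 0.08 Å too short.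

Then the energies, the part a chemist acts on. OrbMol v2 aims to copy ωB97M-V/def2-TZVPD, and a small network trained at this level on like steps corrected its electronic energies. Zero-point energy is not part of the electronic energies, and a hydrogen moves in this step. Energies are gas-phase electronic energy, measured from the starting form. The step faces an activation barrier of 27.0 kcal/mol. The start is one located arrangement of the partners, in one conformer, which need not be the lowest. On the barrier the forecaster offered 9.0 kcal/mol, which is 18.0 kcal/mol too low. Counted from the start, the final form is 5.5 kcal/mol higher. The guess for the end minus the start, -4.0 kcal/mol, turned out 9.5 kcal/mol too low. The final form then faces a return barrier of 21.5 kcal/mol. Only this one step of the cycle was computed.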